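`COC(OC)[C:4]1([C:3](=[O:7])[N-:2][Br:6])CC1`

The reactant is built on a three-membered carbon ring. One ring atom, C4, bears a dimethoxymethyl group and the carbonyl carbon C3, so it carries no hydrogen. C3 is bonded to the oxygen O7 and to the nitrogen N2. N2 holds the formal negative charge and is bonded to the bromine atom Br6. C4 and N2 are thus both neighbours of C3, with no direct bond between them. The step as drawn is `COC(OC)[C:4]1([C:3](=[O:7])[N-:2][Br:6])CC1>>COC(OC)[C:4]1([N:2]=[C:3]=[O:7])CC1.[Br-:6]`. As drawn, from left to right, this step is a Hofmann rearrangement of an N-haloamide anion to an isocyanate and a halide ion.

Comparing the two sides atom by atom, C4-N2 forms, C4-C3 breaks and N2-Br6 breaks. C3-N2 rises to a double bond. N2 has two neighbours on each side: C3 and Br6 in the reactant, C4 and C3 in the product. C3 ends up bonded only to N2 and O7, and the formal negative charge ends up on Br6, now a free bromide ion. The ring and the dimethoxymethyl group stay on C4 throughout. C4 appears in two of the three reacting bonds and N2 in two, so these bonds are linked through those atoms.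

Unless the sentence names something else, read every energy as electronic energy at B3LYP-D3(BJ)/ma-def2-SVP (with p functions on hydrogen) in a conductor-like polarizable continuum model of water and every barrier as measured from the minimum at the reactant end of the path; the geometries were optimised in that medium too. The bond orders are of Wiberg's kind, in the IAO basis.

The atoms to look at are C3, C4, N2 and Br6. In the calculation, the point at 4% of the stretch of the path in which the bonds change has an electronic energy at B3LYP-D3(BJ)/ma-def2-SVP (with p functions on hydrogen) in a conductor-like polarizable continuum model of water of 5.9 kcal/mol above the minimum at the reactant end of the path, with 2.33 Å for C4-N2 (bond order 0.04), 1.57 Å for C4-C3 (0.86), 2.14 Å for N2-Br6 (0.84). Where does the transition state lie? 41% of the stretch of the path in which the bonds change lies before the transition state. How far have the forming and breaking bonds come there? Early or late is judged here by the bond orders: on average the three forming and breaking bonds have come 43% of their way at the transition state (early under 40%, late over 60%), which makes it central; the place on the way, in per cent of the stretch, is a second measure. The calculation puts the climb to it at a 16.2 kcal/mol barrier at B3LYP-D3(BJ)/ma-def2-SVP (with p functions on hydrogen) in a conductor-like polarizable continuum model of water, in electronic energy, above the minimum at the reactant end of the path. Beside that figure stands a 19.8 kcal/mol barrier at ωB97M-V/def2-TZVP//B3LYP-D3(BJ)/ma-def2-SVP (with p functions on hydrogen) in a conductor-like polarizable continuum model of water, in electronic energy, above the minimum at the reactant end of the path.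

Do the three bonds change together or one after the other? Along the path N2-Br6 changes before C4-N2, and along the path N2-Br6 changes before C4-C3. At what point does each bond reach half of its change? N2-Br6 reaches half of its change at 34% of the stretch of the path in which the bonds change, C4-C3 reaches half of its change at 50% of that stretch, and C4-N2 reaches half of its change at 53% of that stretch. The path runs in one stage.

C4 and Br6 are again the atoms to look at. Next, the point at 49% of the stretch of the path in which the bonds change has an electronic energy at B3LYP-D3(BJ)/ma-def2-SVP (with p functions on hydrogen) in a conductor-like polarizable continuum model of water of 14.6 kcal/mol above the minimum at the reactant end of the path, with 1.89 Å for C4-N2 (bond order 0.44), 1.73 Å for C4-C3 (0.49), 2.66 Å for N2-Br6 (0.17). The point at 49% of that stretch is not the path's end: its energy stands 58.9 kcal/mol above the minimum at the product end of the path. The calculation gives a -44.3 kcal/mol reaction energy at B3LYP-D3(BJ)/ma-def2-SVP (with p functions on hydrogen) in a conductor-like polarizable continuum model of water, in electronic energy, between the minima at the two ends of the path.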